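Formaldehyde and an aldehyde that carries an oxime group next to its formyl carbon combine to a single formate ester: `[O:3]=[CH2:7].O=[CH:5]/[CH:2]=N\O>>O=[CH:5][O:3][CH2:7]/[CH:2]=N\O`. How high is the barrier, and how long are the three forming and breaking bonds C7-C2, C5-O3 and C5-C2 at the transition state? The convention of the answer is this: energies are given in electronic energy at B3LYP-D3/TZVP in the gas phase, unless something else is named, and a barrier is counted from the separate reactants, each as the data set optimised it on its own. The energies are the RGD1 data set's own, at B3LYP-D3/TZVP; the set assigned the saddle point to this reaction with a trained classifier and reports no path followed from it at a DFT level; bond orders and charges are ours, at B3LYP-D3(BJ)/def2-SVP on the data set's geometries.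

Which bonds change? In the reactants C5, the formyl carbon, is bonded to C2, the oxime carbon, and O3 is doubly bonded to C7 in formaldehyde. In the product O3 and C7 stand between C5 and C2. So C5-C2 breaks, C7-C2 forms and C5-O3 forms, while C7-O3 drops to a single bond.

Which atoms bond to which? The carbon of formaldehyde, C7, goes to the oxime carbon C2. The oxygen, O3, goes to the formyl carbon C5, which keeps its own oxygen and its hydrogen and thereby becomes the carbon of a formate group.

What kind of transition state does this ask for? The four reacting atoms are C2, C5, O3 and C7, and each is tied to two of the others by a bond that changes. They form a ring of four atoms at the saddle point.

How long are the three bonds in that ring? The calculation gives 1.84 Å for C7-C2 and 1.81 Å for C5-O3 and 1.77 Å for C5-C2 at the transition state.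

How far has each bond come? On the meaning of the terms, the bond orders are of Wiberg's kind, in the IAO basis and the charges are IAO charges, at B3LYP-D3(BJ)/def2-SVP on the data set's geometries. For the new carbon-carbon bond, C7-C2 has made 53% of its change in bond order at the transition state, and for the new carbon-oxygen bond, C5-O3 has made 39% of its change in bond order. For the bond that is given up, C5-C2 has made 44% of its change in bond order. The formaldehyde double bond shows a bond order of 1.27 for C7-O3.

Where does the saddle point stand between the two sides, and how evenly do the bonds change? On average, the three forming and breaking bonds have made 45% of their change in bond order on average, and the transition state is central. The calculation also gives a synchronicity of 0.91 at the transition state.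

How is the charge spread over the ring? The calculation puts a charge of -0.47 e on O3 at the transition state and a charge of 0.33 e on C5. The two carbons of the new carbon-carbon bond carry a charge of 0.07 e on C7 and a charge of -0.11 e on C2.

How high is the climb to this four-membered ring? The calculation gives a barrier of 47.1 kcal/mol in electronic energy at B3LYP-D3/TZVP in the gas phase (above the separate reactants, each as the data set optimised it on its own).

What does the ester return? The calculation gives a reaction energy of -30.2 kcal/mol in electronic energy at B3LYP-D3/TZVP in the gas phase (between the molecules of the two sides, each as the data set optimised it on its own).

What does the back reaction cost? For it the calculation gives a reverse barrier of 77.3 kcal/mol in electronic energy at B3LYP-D3/TZVP in the gas phase (above the product as the data set optimised it on its own).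

Answer: a barrier of 47.1 kcal/mol in electronic energy at B3LYP-D3/TZVP in the gas phase (above the separate reactants, each as the data set optimised it on its own); C7-C2 at 1.84 Å and C5-O3 at 1.81 Å and C5-C2 at 1.77 Å at the transition state.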